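Question: for the cycloaddition `Cl/[CH:1]=[CH:8]\[CH:4]=[CH2:7].O=C1C=CC(=O)[CH:3]=[C:6]1Cl>>O=C1C=CC(=O)[C@@H:3]2[C@@H:1](Cl)[CH:8]=[CH:4][CH2:7][C@:6]12Cl`, how does the calculated barrier depend on the level at which the energy is evaluated?

Answer. The bonds change within a ring of six reacting atoms at the saddle point: C1, C8, C4 and C7 of the chlorinated diene `[CH2:7]=[CH:4]/[CH:8]=[CH:1]\Cl`, and C3 and C6 of the chloroquinone `O=C1C=CC(=O)[C:6](Cl)=[CH:3]1`. Reading the drawn structures, C7-C6 forms and C1-C3 forms. Within the diene, C7-C4 drops to a single bond and C8-C1 drops to a single bond, while C4-C8 rises to a double bond. In the quinone, C6-C3 drops to a single bond. C1 carries a chlorine in the diene, and C6 carries the chlorine of the quinone. The product `O=C1C=CC(=O)[C@@]2(Cl)CC=C[C@H](Cl)[C@@H]12` therefore holds a new six-membered carbon ring fused to the old one along the bond between the two former quinone carbons. The approach is endo.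

The saddle point and the minima on both sides were optimised at B3LYP-D3(BJ)/def2-SVP in the gas phase; every other level enters as a single-point energy on those same structures. Two things are open. Which way, and by how many units of energy, does each change of level shift the barrier? And how high is the barrier at each level?

A convention comes before any energy: unless something else is named, an energy here is an electronic energy at B3LYP-D3(BJ)/def2-SVP in the gas phase, and a barrier is counted from the separated molecules.

The shifts are taken in an order given by the names of the levels, starting with the level that keeps the basis set of the optimisation. Here, in electronic energy in the gas phase, the change from B3LYP-D3(BJ)/def2-SVP to B3LYP/def2-SVP//B3LYP-D3(BJ)/def2-SVP raises the barrier, counted from the separated molecules, by 14.9 kcal/mol. With the other basis set under that functional name, in electronic energy in the gas phase, the change from B3LYP-D3(BJ)/def2-SVP to B3LYP/6-31G(d)//B3LYP-D3(BJ)/def2-SVP raises the barrier, counted from the separated molecules, by 15.6 kcal/mol (this shift includes the effect of dropping the dispersion correction).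

Next come the two levels that carry the second functional name. For the one with the basis set just met, in electronic energy in the gas phase, the change from B3LYP-D3(BJ)/def2-SVP to M06-2X/6-31G(d)//B3LYP-D3(BJ)/def2-SVP raises the barrier, counted from the separated molecules, by 3.8 kcal/mol. For the remaining level, in electronic energy in the gas phase, the change from B3LYP-D3(BJ)/def2-SVP to M06-2X/def2-TZVP//B3LYP-D3(BJ)/def2-SVP raises the barrier, counted from the separated molecules, by 7.3 kcal/mol.

Now the barriers themselves, beginning at the geometry's own level, where the calculation finds a 13.7 kcal/mol barrier in electronic energy above the separated molecules at B3LYP-D3(BJ)/def2-SVP in the gas phase. The order used for the shifts is kept from here on. The energy of the saddle point then corresponds to a 28.6 kcal/mol barrier in electronic energy above the separated molecules at B3LYP/def2-SVP//B3LYP-D3(BJ)/def2-SVP in the gas phase. Next stands a 29.3 kcal/mol barrier in electronic energy above the separated molecules at B3LYP/6-31G(d)//B3LYP-D3(BJ)/def2-SVP in the gas phase. The computed value on these structures then becomes a 17.5 kcal/mol barrier in electronic energy above the separated molecules at M06-2X/6-31G(d)//B3LYP-D3(BJ)/def2-SVP in the gas phase. The list closes with a 21.0 kcal/mol barrier in electronic energy above the separated molecules at M06-2X/def2-TZVP//B3LYP-D3(BJ)/def2-SVP in the gas phase.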